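I start with the azide, `COC[N:4]=[N+:7]=[N-:3]`. N4 carries a methoxymethyl group, N7 is the central nitrogen, and N3 is the terminal one with no substituent. Now the alkene, `C[C:1](C1OCCO1)=[CH2:9]`. C9 is a bare methylene end. C1 carries a methyl group and a ring with two oxygen atoms, joined through the ring carbon between those oxygens. So the two alkene carbons are unlike, and the drawing pairs each with one end of the azide. Here is the whole step: `COC[N:4]=[N+:7]=[N-:3].C[C:1](C1OCCO1)=[CH2:9]>>COC[N:4]1[N:7]=[N:3][C@:1](C)(C2OCCO2)[CH2:9]1`. As drawn, from left to right, this step is a 1,3-dipolar cycloaddition of an azide to an alkene. N4 bonds to the methylene end, and N3 bonds to the carbon with the two substituents. Two bonds form, N4-C9 and N3-C1. C9-C1 drops to a single bond, and N4-N7 drops to a single bond as well. At the saddle point the reacting atoms form a ring of five atoms: N4, N7, N3, C1 and C9.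

I fix the structures next. The saddle point and the minima on both sides were optimised at B3LYP-D3(BJ)/def2-SVP. Every other level here is a single point on those structures. Two questions are open. How high is the barrier at each level? And how far does each number lie from the value at the level of the geometry?

I need a convention now: unless something else is named, an energy here is an electronic energy at B3LYP-D3(BJ)/def2-SVP in the gas phase and a barrier is counted from the separated molecules. The calculation gives an 11.7 kcal/mol barrier at B3LYP-D3(BJ)/def2-SVP in the gas phase, in electronic energy, above the separated molecules. For the step as a whole I write down a reaction energy of -34.6 kcal/mol at B3LYP-D3(BJ)/def2-SVP in the gas phase, in electronic energy, between the separate, relaxed molecules of the two sides.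

I swap only the basis set. This single point has an 11.6 kcal/mol barrier at B3LYP-D3(BJ)/6-31G(d)//B3LYP-D3(BJ)/def2-SVP in the gas phase, in electronic energy, above the separated molecules. Beside it stands a reaction energy of -35.1 kcal/mol at B3LYP-D3(BJ)/6-31G(d)//B3LYP-D3(BJ)/def2-SVP in the gas phase, in electronic energy, between the separate, relaxed molecules of the two sides. From B3LYP-D3(BJ)/def2-SVP to B3LYP-D3(BJ)/6-31G(d)//B3LYP-D3(BJ)/def2-SVP the barrier, counted from the separated molecules, moves by 0.1 kcal/mol: the two values count as about the same; both barriers are in electronic energy in the gas phase.

I turn to another functional and another basis set. Here I get a 16.4 kcal/mol barrier at PBE0-D3(BJ)/def2-TZVP//B3LYP-D3(BJ)/def2-SVP in the gas phase, in electronic energy, above the separated molecules. The step comes to a reaction energy of -35.1 kcal/mol at PBE0-D3(BJ)/def2-TZVP//B3LYP-D3(BJ)/def2-SVP in the gas phase, in electronic energy, between the separate, relaxed molecules of the two sides. From B3LYP-D3(BJ)/def2-SVP to PBE0-D3(BJ)/def2-TZVP//B3LYP-D3(BJ)/def2-SVP the barrier, counted from the separated molecules, rises by 4.7 kcal/mol; both barriers are in electronic energy in the gas phase.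

The next functional comes with two basis sets, and I take them one after the other. I note a 17.8 kcal/mol barrier at M06-2X/6-311+G(d,p)//B3LYP-D3(BJ)/def2-SVP in the gas phase, in electronic energy, above the separated molecules. With it goes a reaction energy of -37.3 kcal/mol at M06-2X/6-311+G(d,p)//B3LYP-D3(BJ)/def2-SVP in the gas phase, in electronic energy, between the separate, relaxed molecules of the two sides. From B3LYP-D3(BJ)/def2-SVP to M06-2X/6-311+G(d,p)//B3LYP-D3(BJ)/def2-SVP the barrier, counted from the separated molecules, rises by 6.1 kcal/mol; both barriers are in electronic energy in the gas phase. Now the second basis set. This single point has a 21.6 kcal/mol barrier at M06-2X/def2-TZVP//B3LYP-D3(BJ)/def2-SVP in the gas phase, in electronic energy, above the separated molecules. Its partner is a reaction energy of -32.6 kcal/mol at M06-2X/def2-TZVP//B3LYP-D3(BJ)/def2-SVP in the gas phase, in electronic energy, between the separate, relaxed molecules of the two sides. From B3LYP-D3(BJ)/def2-SVP to M06-2X/def2-TZVP//B3LYP-D3(BJ)/def2-SVP the barrier, counted from the separated molecules, rises by 9.9 kcal/mol; both barriers are in electronic energy in the gas phase.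

One level remains. I write down a 21.0 kcal/mol barrier at ωB97X-D/def2-TZVP//B3LYP-D3(BJ)/def2-SVP in the gas phase, in electronic energy, above the separated molecules. The step stands at a reaction energy of -33.2 kcal/mol at ωB97X-D/def2-TZVP//B3LYP-D3(BJ)/def2-SVP in the gas phase, in electronic energy, between the separate, relaxed molecules of the two sides. From B3LYP-D3(BJ)/def2-SVP to ωB97X-D/def2-TZVP//B3LYP-D3(BJ)/def2-SVP the barrier, counted from the separated molecules, rises by 9.3 kcal/mol; both barriers are in electronic energy in the gas phase.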